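In `COC(=O)C[N@@+:2](C)([CH2:5][C:8]#[CH:3])[O-:7]` the nitrogen N2 bears a formal positive charge and its neighbour O7 a formal negative charge. N2 also carries a methyl group, a methylene group leading to the methyl ester, and a three-carbon chain: the methylene carbon C5, the alkyne carbon C8 and the terminal alkyne carbon C3, which bears one hydrogen. The step as drawn is `COC(=O)C[N@@+:2](C)([CH2:5][C:8]#[CH:3])[O-:7]>>COC(=O)C[N:2](C)[O:7][CH:3]=[C:8]=[CH2:5]`. The step drawn here, read from left to right, is a [2,3] shift of propargylamine N-oxides to O-allenyl hydroxylamines. The drawing shows that C3-O7 forms and C5-N2 breaks, so the oxygen stays on N2 and gains a bond to the far end of the chain, while the chain loses its bond to nitrogen. In `[CH2:5]=[C:8]=[CH:3][O:7][N:2](C)CC(=O)OC` the formal charges are gone, and C3, C8 and C5 make up an allene unit in which C8-C5 gains double-bond character and C3-C8 drops from a triple to a double bond.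

How high is the barrier to this step? How far does its value move from one kind of energy to the next, and how far from one level of theory to the next on the same geometries?

For the numbers that come, the level is ωB97M-V/def2-TZVP//B3LYP-D3(BJ)/def2-SVP in the gas phase, the energies are given in electronic energy and a barrier is counted from the reactant at its lowest located minimum, unless something else is named. The calculation finds a 24.6 kcal/mol barrier above the reactant at its lowest located minimum, in electronic energy at ωB97M-V/def2-TZVP//B3LYP-D3(BJ)/def2-SVP in the gas phase. Adding zero-point energy leads to a 22.9 kcal/mol barrier above the reactant at its lowest located minimum, in electronic energy with zero-point energy at ωB97M-V/def2-TZVP//B3LYP-D3(BJ)/def2-SVP in the gas phase. Enthalpy comes out as a 22.9 kcal/mol barrier above the reactant at its lowest located minimum, in enthalpy at ωB97M-V/def2-TZVP//B3LYP-D3(BJ)/def2-SVP in the gas phase. Free energy follows with a 22.5 kcal/mol barrier above the reactant at its lowest located minimum, in free energy (harmonic, 1 atm) at ωB97M-V/def2-TZVP//B3LYP-D3(BJ)/def2-SVP in the gas phase.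

The treatment of low modes after Grimme places the entropy of each vibration between that of a harmonic oscillator and that of a free rotor, nearer the rotor the softer the vibration, while zero-point energy and enthalpy stay harmonic. With this treatment the saddle point stands at a 22.8 kcal/mol barrier above the reactant at its lowest located minimum, in free energy (low modes after Grimme, 1 atm) at ωB97M-V/def2-TZVP//B3LYP-D3(BJ)/def2-SVP in the gas phase. The standard state is the last variable of this kind, with a 22.5 kcal/mol barrier above the reactant at its lowest located minimum, in free energy (harmonic, 1 M) at ωB97M-V/def2-TZVP//B3LYP-D3(BJ)/def2-SVP in the gas phase and a 22.8 kcal/mol barrier above the reactant at its lowest located minimum, in free energy (low modes after Grimme, 1 M) at ωB97M-V/def2-TZVP//B3LYP-D3(BJ)/def2-SVP in the gas phase.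

Turning back to electronic energy, keeping the structures of the saddle point and of the minima on both sides as B3LYP-D3(BJ)/def2-SVP gave them, the barrier in electronic energy above the reactant at its lowest located minimum in the gas phase is 15.8 kcal/mol at B3LYP-D3(BJ)/def2-SVP, 23.2 kcal/mol at ωB97X-D/6-311+G(d,p), 21.3 kcal/mol at ωB97X-D/def2-SVP and 24.6 kcal/mol at ωB97M-V/def2-TZVP. Against the level of the geometries themselves, from B3LYP-D3(BJ)/def2-SVP to ωB97X-D/6-311+G(d,p)//B3LYP-D3(BJ)/def2-SVP the barrier, counted from the reactant at its lowest located minimum, rises by 7.4 kcal/mol; both barriers are in electronic energy in the gas phase. In the same comparison, from B3LYP-D3(BJ)/def2-SVP to ωB97X-D/def2-SVP//B3LYP-D3(BJ)/def2-SVP the barrier, counted from the reactant at its lowest located minimum, rises by 5.5 kcal/mol; both barriers are in electronic energy in the gas phase.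

The step ends with a reaction energy of -23.4 kcal/mol between the minima at the two ends of the path, in electronic energy at B3LYP-D3(BJ)/def2-SVP in the gas phase. The path has a reaction energy of -17.3 kcal/mol between the minima at the two ends of the path, in electronic energy at ωB97M-V/def2-TZVP//B3LYP-D3(BJ)/def2-SVP in the gas phase.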